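`C[C:6](C)([NH2:3])[C@:8](C)(N)[CH:1]=O`

Start with what is on the page. C6 carries two methyl groups and the amino nitrogen N3. Its neighbour C8 carries a methyl group, a second amino group and the aldehyde carbon C1, and C1 in turn holds one hydrogen and its doubly bonded oxygen. So N3 and C1 are linked through the short chain of C6 and C8. The reaction as drawn is `C[C:6](C)([NH2:3])[C@:8](C)(N)[CH:1]=O>>C[C:6](C)=[C:8](C)N.O=[CH:1][NH2:3]`. Read from left to right, one molecule comes apart into two. One is `C[C:6](C)=[C:8](C)N`, with a double bond between C6 and C8 and the second amino group still on C8. The other is `[NH2:3][CH:1]=O`, in which N3 is now bonded to C1 and the aldehyde oxygen is still in place. Going through the bonds on the drawing: N3-C1 forms, C8-C1 breaks, C6-N3 breaks, and C8-C6 rises to a double bond. The methyl groups stay where they are on both sides of the arrow. At the transition state the reacting atoms N3, C1, C8 and C6 form a ring of four atoms.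

From those structures one would expect a hard step. The forecaster reasoned that a four-membered array should suffer poor orbital overlap and a high barrier. It expected N3 to add to the aldehyde carbon C1 as the easiest event, and that addition should lead the motion. The forecaster pictured negative charge growing on the carbonyl oxygen. That oxygen should then push electrons back and expel C8 from C1. The forecaster concluded that C8-C1 would break before C6-N3. The charge left at C8 would then be discharged by ejecting N3 from C6. The forecaster reasoned that the bond to C1 would run ahead of both cleavages. The single transition state should sit near the middle of the overall coordinate. The forecaster expected two distinct stages on the path: addition, then fragmentation.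

Now to what the calculation does with this molecule. Barriers are counted from the minimum at the reactant end of the path; unless something else is named they are given in electronic energy, in the gas phase, at B3LYP-D3(BJ)/def2-SVP. The bond orders are of Wiberg's kind, in the IAO basis.

On the climb, three bonds are worth watching: the new contact N3-C1 and the two bonds that have to go, C8-C1 and C6-N3. Stop at the ring of atoms partway up. At 25% of the stretch of the path in which the bonds change the electronic energy at B3LYP-D3(BJ)/def2-SVP in the gas phase is 21.8 kcal/mol above the minimum at the reactant end of the path, with N3-C1 at 1.77 Å (bond order 0.49), C8-C1 at 1.58 Å (0.87), C6-N3 at 1.54 Å (0.92).

Where does the transition state lie on this stretch? The transition state comes at 57% of the stretch of the path in which the bonds change. That saddle point carries a barrier of 48.5 kcal/mol in electronic energy above the minimum at the reactant end of the path at B3LYP-D3(BJ)/def2-SVP in the gas phase. Beside it stands a barrier of 53.6 kcal/mol in electronic energy above the minimum at the reactant end of the path at ωB97M-V/def2-TZVP//B3LYP-D3(BJ)/def2-SVP in the gas phase. On the height of the climb, the blind forecast of 42.0 kcal/mol for the barrier in electronic energy above the minimum at the reactant end of the path at B3LYP-D3(BJ)/def2-SVP in the gas phase was 6.5 kcal/mol too low. As for where the saddle point sits, the blind forecast that the transition state would be central holds: judged by how far the bond changes have come, the transition state is central.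

Do the bonds change together or one after the other? Along the path C8-C1 lags behind N3-C1. The two cleavages are the next matter: the blind forecast that C8-C1 would change before C6-N3 along the path has the numbers leaning against it on balance: C8-C1 has the slightly lower bond order early in the climb, but past the saddle point C6-N3 is ahead, though not by enough on every measure for a firm call. The forecast that the path would run in two stages does not hold: the path runs in one stage.

Past the saddle point, the thing to look at is what remains of C8-C1 and C6-N3, and how N3-C1 stands by then. At 74% of the stretch of the path in which the bonds change the electronic energy at B3LYP-D3(BJ)/def2-SVP in the gas phase is 39.0 kcal/mol above the minimum at the reactant end of the path, with N3-C1 at 1.46 Å (bond order 0.96), C8-C1 at 2.05 Å (0.27), C6-N3 at 2.34 Å (0.06). The point at 74% of that stretch is not the path's end: its energy stands 45.6 kcal/mol above the minimum at the product end of the path. The whole step has a reaction energy in electronic energy between the minima at the two ends of the path at B3LYP-D3(BJ)/def2-SVP in the gas phase that comes to -6.6 kcal/mol.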